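`C=C/[CH:8]=[N+:2](\C)[CH2-:9].C[Se][CH:1]=[CH2:5]>>C=C[C@@H:8]1[N:2](C)[CH2:9][CH2:5][C@H:1]1[Se]C`

`C=C/[CH:8]=[N+:2](\C)[CH2-:9].N#CC[CH:1]=[CH2:5]>>C=C[C@@H:8]1[N:2](C)[CH2:9][CH2:5][C@H:1]1CC#N`

Taken from left to right as drawn, the one reaction is a 1,3-dipolar cycloaddition of an azomethine ylide to an alkene and so is the other.

Same in both reactions: the left-hand side holds one azomethine ylide, in which C8 carries the vinyl group and is double-bonded to N2, N2 carries a methyl group and a formal positive charge, and the methylene end C9 carries a formal negative charge. Its partner on the left is an alkene with one group on C1, double-bonded to the terminal carbon C5. The right-hand side is one neutral molecule with a five-membered ring of N2, C8, C1, C5 and C9. Two bonds form: C8-C1 and C9-C5. C8-N2 drops to a single bond, C1-C5 drops to a single bond, and the formal charges on N2 and C9 are gone.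

The one change between the reactions is the group on C1. In the methylseleno member it is a selenium atom bonded straight to C1, with a methyl group on selenium. In the cyanomethyl member it is a methylene carbon bonded to C1, and the cyano group on that carbon stands one atom away from C1. On the left-hand side the group stands on the alkene carbon C1, on the right-hand side on the ring carbon C1, between C8 and C5; C1 is an atom whose bonds change.

Lower means more negative or less positive, and a lower member is named only where the two differ by more than 1.0 kcal/mol; structures are not part of the comparison: reactants and products are the gas-phase ones in both media; the four reaction energies are electronic energies, computed at B3LYP-D3(BJ)/def2-SVP; for both members the reaction energy is taken between the separate, relaxed molecules of the two sides, right-hand side less left-hand side. In the gas phase the methylseleno member shows a reaction energy of -60.5 kcal/mol, the cyanomethyl member one of -63.6 kcal/mol, so that the cyanomethyl member lies 3.1 kcal/mol lower. The reaction energies in a conductor-like polarizable continuum model of acetonitrile are -56.8 kcal/mol (the methylseleno member) and -59.7 kcal/mol (the cyanomethyl member), so that the cyanomethyl member lies 2.9 kcal/mol lower. The cyanomethyl member's reaction energy less the methylseleno member's equals the energy of an exchange on paper, in which the cyanomethyl member's reaction runs forwards and the methylseleno member's backwards. Between the gas phase and the conductor-like model of acetonitrile the shifts in reaction energy are +3.7 kcal/mol for the methylseleno member, +3.9 kcal/mol for the cyanomethyl member; with its sign, the difference is -3.1 kcal/mol before and -2.9 kcal/mol after the change, 0.2 kcal/mol apart. For 381 pairs from 354 reactions of the class, signs aside, the median is 4.3 kcal/mol for a reaction energy's shift and 0.5 kcal/mol for a difference's change, and 1.0 kcal/mol bounds the change in eight pairs out of ten; a lower member can be named in the gas phase in 298 pairs: in the conductor-like model of acetonitrile the same member is lower in 280, the other in none, and the call is too close in 18; that count includes this pair. Given a further pair from this class, no correction is applied: the difference in the gas phase is taken over in the conductor-like model of acetonitrile, and eight times out of ten that misses by 1.0 kcal/mol or less; in 280 of the 298 ranked pairs the lower member stays the same; one reaction energy alone shifts by 4.3 kcal/mol in the median, at least double the 0.5 kcal/mol of a difference; the 1.0 kcal/mol reflects how the differences scatter, not how accurate the continuum model is. The rule, applied to this pair, misses by 0.2 kcal/mol, within the 1.0 kcal/mol allowed; in the gas phase as in the conductor-like model of acetonitrile, the lower reaction energy belongs to the cyanomethyl member.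

How often such an estimate holds was counted on some computed cases of the class; for further cases it may hold less often.

With the geometries unchanged, a better level, ωB97M-V/def2-TZVP, gives gas-phase reaction energies of -69.6 kcal/mol for the methylseleno member and -72.2 kcal/mol for the cyanomethyl member.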